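`O=C1CC[N+:4](=[CH2:3])[N-:5]1.COB(OC)[CH:8]=[CH2:6]>>COB(OC)[C@@H:8]1[CH2:3][N:4]2CCC(=O)[N:5]2[CH2:6]1`

`O=C1CC[N+:4](=[CH2:3])[N-:5]1.CN(C)C(=O)[CH:8]=[CH2:6]>>CN(C)C(=O)[C@@H:8]1[CH2:3][N:4]2CCC(=O)[N:5]2[CH2:6]1`

The two reactions shown share their class: either one, taken from left to right as drawn, is a 1,3-dipolar cycloaddition of an azomethine imine to an alkene.

One group on C8 is all that separates the two: the dimethoxyboryl member has a boron atom with two methoxy groups there, and the dimethylcarbamoyl member has a carbonyl carbon bearing a dimethylamino group. The left-hand side of each reaction holds two molecules. One is common to both members: a five-membered ring made up of N4, N5, two methylene carbons and a carbonyl carbon. In it, N5 is bonded to the carbonyl carbon and drawn with a negative charge, while N4 is drawn with a positive charge and a double bond to C3, a methylene carbon outside the ring. The other molecule is the alkene, with C8 double-bonded to its terminal methylene carbon, C6. The right-hand side of each reaction holds one uncharged molecule. C3-C8 and N5-C6 are new bonds, C3-N4 drops to a single bond, and C8-C6 drops to a single bond. No pair of atoms loses its bond altogether. A new five-membered ring of C3, N4, N5, C6 and C8 closes, fused to the old ring through N4 and N5. The changed group sits directly on C8 on both sides, an alkene carbon on the left and a ring carbon on the right.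

A difference of 1.0 kcal/mol or less is too close to call; above that, the lower reaction energy is the more negative or less positive one; what is compared throughout is the electronic reaction energy in the gas phase; reactants and products keep the structures optimised at B3LYP-D3(BJ)/def2-SVP, at whichever level their energy is computed; a reaction energy is, for both members, the difference between the separate, relaxed molecules of the two sides, left-hand side subtracted from right-hand side.

At B3LYP-D3(BJ)/def2-SVP the dimethoxyboryl member shows a reaction energy of -41.3 kcal/mol, the dimethylcarbamoyl member one of -42.5 kcal/mol, so that the dimethylcarbamoyl member lies 1.2 kcal/mol lower.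

At B3LYP-D3(BJ)/def2-TZVP, -33.0 kcal/mol is computed as the reaction energy of the dimethoxyboryl member, -34.1 kcal/mol as that of the dimethylcarbamoyl member: a difference of 1.1 kcal/mol, and the dimethylcarbamoyl member lies lower.

The dimethylcarbamoyl member's reaction energy less the dimethoxyboryl member's equals the energy of an exchange on paper, in which the dimethylcarbamoyl member's reaction runs forwards and the dimethoxyboryl member's backwards.

Between B3LYP-D3(BJ)/def2-SVP and B3LYP-D3(BJ)/def2-TZVP the shifts in reaction energy are +8.3 kcal/mol for the dimethoxyboryl member, +8.4 kcal/mol for the dimethylcarbamoyl member: the difference goes from -1.2 kcal/mol to -1.1 kcal/mol, a change of 0.1 kcal/mol.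

The count for this class covers 288 pairs built from 303 reactions: a pair's difference changes by a median of 0.5 kcal/mol, against 8.8 kcal/mol for a reaction energy alone, both as sizes; in eight pairs out of ten the change is 1.1 kcal/mol or less; a lower member is named at B3LYP-D3(BJ)/def2-SVP in 200 pairs; at B3LYP-D3(BJ)/def2-TZVP that member stays lower in 179, gives way in none, and the call is too close in 21; the pairs counted for the class include this pair.

For a pair of the class that was not counted, estimate the difference at B3LYP-D3(BJ)/def2-TZVP by the one at B3LYP-D3(BJ)/def2-SVP; eight times out of ten the two lie within 1.1 kcal/mol; in 179 of the 200 ranked pairs the lower member stays the same; a difference changes by 0.5 kcal/mol in the median, a reaction energy on its own shifts by 8.8 kcal/mol: at least twice as much; what is measured is the change of level, not the error of either level.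

For this pair the rule is off by 0.1 kcal/mol, a miss within the 1.1 kcal/mol that covers eight pairs in ten; the ranking is the same both times: the dimethylcarbamoyl member lies lower at B3LYP-D3(BJ)/def2-SVP and at B3LYP-D3(BJ)/def2-TZVP.

How often such an estimate holds was counted on some computed cases of the class; for further cases it may hold less often.

B3LYP-D3(BJ)/def2-TZVP puts the reaction energies too high: on the same geometries ωB97M-V/def2-TZVP gives -43.8 kcal/mol for the dimethoxyboryl member and -45.1 kcal/mol for the dimethylcarbamoyl member.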